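Bonds to make and break, read off the labels: `C=[N:2][C:7]1(N)CC[CH2:8][O:9]1>>C=[N:2][CH2:8]CC[C:7](N)=[O:9]`. The steps of one class all share one pattern of changing bonds between the same elements; in this step a carbon-nitrogen bond forms, a carbon-nitrogen bond breaks, a carbon-oxygen bond breaks and a carbon-oxygen single bond becomes a double bond; the members are steps that start from one molecule, taken from two public data sets and computed anew. Membership goes by the changing bonds and by which of them share an atom, not by what else the molecule bears; the largest member has 10 non-hydrogen atoms.

C8-N2 is the one bond to make. C8-O9 and C7-N2 are the two to break, and C7-O9 rises to a double bond. The reactant is one molecule built on a saturated five-membered ring: O9, C7, two unlabelled methylene carbons and C8, with one oxygen and four carbons in all. C7 is the ring carbon with four non-hydrogen neighbours: O9, a ring methylene carbon, an amino group and N2. N2 is an imine nitrogen, single-bonded to C7 and double-bonded to a terminal methylene carbon. C8 is a ring methylene carbon, bonded to O9 and to one of the unlabelled ring carbons. At the saddle point the reacting atoms C7, N2, C8 and O9 form a ring of four atoms. The product is an open chain: C7 is now the carbonyl carbon of a primary amide, with O9 as its carbonyl oxygen, and C8 is a methylene carbon bearing N2 at the far end of the chain.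

The two barriers told here count from the minimum at the reactant end of the path; in this class one molecule passes through the saddle point; all at B3LYP-D3(BJ)/def2-SVP in the gas phase, the geometries and harmonic frequencies too. A barrier with zero-point energy is the electronic barrier plus the change in the energy that vibrations retain at absolute zero. With zero-point energy the barrier of this step reads 68.5 kcal/mol, in electronic energy 70.9 kcal/mol: they differ by the correction, -2.4 kcal/mol. Over 123 counted steps of the class: a median correction of -1.9 kcal/mol, -2.9 kcal/mol to -1.2 kcal/mol for four in five; this step's correction lies inside that range. With 1.9 kcal/mol taken off, the electronic barrier met the barrier with zero-point energy within 1.0 kcal/mol in at least four of five counted steps; the same serves for a further step of the class. Checked on this step itself: 69.0 kcal/mol from the rule, 68.5 kcal/mol from the calculation, a distance of 0.5 kcal/mol, inside the margin.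

How often such an estimate holds was counted on some computed cases of the class; for further cases it may hold less often.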